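I start with what is drawn. The reactant is `N[CH2:9][CH2:2][CH:1](N)[N:4]=O`. C1 carries an amino group and the nitroso group, joined through N4. C2 is a plain methylene next to it. C9 is the next methylene, and it carries the other amino group. N4 is doubly bonded to oxygen.

Now the products. One is `N[CH:1]=[CH2:2]`, the other `N[CH2:9][N:4]=O`. I compare them with the chain. C9-N4 forms. C2-C9 breaks. C1-N4 breaks. C1-C2 rises to a double bond. The nitroso group changes carbons, and the chain splits into two molecules. The reacting atoms C1, C2, C9 and N4 close a ring of four atoms at the transition state.

What would one expect from the structures alone? The forecaster reasoned that a four-centre shift of a saturated carbon should be costly. It reasoned that the carbon-carbon bond to be cut is a strong single bond, so the barrier should be high. The forecaster thought that the amino group on C1 would relieve this only in part.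

On the sequence, the forecaster argued that the amino group on C1 could push electrons toward C1 as the nitroso group leaves. C1-N4 was therefore expected to give way before C2-C9. The forecaster pictured N4 reaching for C9 only once negative charge would have built up on it. It thought that the carbon-carbon cleavage would then come as a second stage behind the saddle point. The transition state itself was expected to be central.

Now I walk the path. I need conventions before I look at anything. For the bonds, bond orders are Wiberg bond orders in the IAO basis and charges are IAO charges. For the energies, unless something else is named, an energy here is an electronic energy at B3LYP-D3(BJ)/def2-SVP in the gas phase, and a barrier is counted from the minimum at the reactant end of the path.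

I go straight to the top of the climb and look at all three ring bonds at once. There, 44% into the stretch of the path in which the bonds change, the electronic energy at B3LYP-D3(BJ)/def2-SVP in the gas phase stands at 62.6 kcal/mol above the minimum at the reactant end of the path; C9-N4 is 2.03 Å long (bond order 0.44), C2-C9 is 2.37 Å long (0.30), C1-N4 is 1.69 Å long (0.65). That is the place of the saddle point. Regarding its position, the blind forecast that the transition state would be central holds: judged by how far the bond changes have come, the transition state is central.

How high is that top? The climb comes out as a barrier of 62.6 kcal/mol in electronic energy above the minimum at the reactant end of the path at B3LYP-D3(BJ)/def2-SVP in the gas phase. A single-point energy on the same geometry yields a barrier of 71.2 kcal/mol in electronic energy above the minimum at the reactant end of the path at ωB97M-V/def2-TZVP//B3LYP-D3(BJ)/def2-SVP in the gas phase. As to the height, the blind forecast of 48.0 kcal/mol for the barrier in electronic energy above the minimum at the reactant end of the path at B3LYP-D3(BJ)/def2-SVP in the gas phase lies 14.6 kcal/mol under the calculated value.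

Next question: which of the two breaking bonds goes first? I take the markers of the two bonds. For the carbon-carbon bond, C2-C9 reaches half of its change at 33% of the stretch of the path in which the bonds change. For the bond to the departing nitroso group, C1-N4 reaches half of its change at 59% of that stretch. The blind forecast that C1-N4 would change before C2-C9 along the path does not hold: along the path C2-C9 changes before C1-N4.

Does the path pause anywhere between these events? On the course of the path, the forecast that the path would run in two stages does not hold: along the path the bonds change in one stage.

What is left is the product end. I want to see whether the new bond to N4 stands and where the two old bonds are. At the end of the stretch, 100% into the stretch of the path in which the bonds change, the electronic energy at B3LYP-D3(BJ)/def2-SVP in the gas phase stands at 30.2 kcal/mol above the minimum at the reactant end of the path; C9-N4 is 1.53 Å long (bond order 0.93), C2-C9 is 2.86 Å long (0.01), C1-N4 is 2.26 Å long (0.10).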